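At first sight of the two structures the forecaster pictured a cycloaddition with the nitro group as a three-atom component. Partner A is `COC(=O)[N+:2](=[O:7])[O-:8]`, which bears N2, O7 and O8, and partner B is `[CH:5]#[C:3]OC`, which bears C3 and C5. As drawn, N2 carries a formal positive charge and the methoxycarbonyl group, and its two oxygens are O7 and O8. The alkyne ends in C5, which bears the terminal hydrogen, while the methoxy group stands on C3. The product as drawn holds a five-membered ring in which N2 lies between O7 and O8, and C5 and C3 end up joined by a double bond. O7-C5 and O8-C3 are the two new bonds that close it.

The forecaster argued that the ester group on N2 should pull density out of the nitro unit and make it a better acceptor. The forecaster reasoned that the methoxy group on C3 would push density onto C5, so C5 should be the nucleophilic end. It thought that C3 would be the end able to carry positive character. The forecaster expected the main interaction to run from the filled alkyne orbital to the empty nitro orbital. It reasoned that O7-C5 should therefore form well ahead of O8-C3. The forecaster expected a fairly short O7-C5 at the transition state and a still long O8-C3.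

The energy was a separate line of thought. The forecaster judged that the nitro group would give up its delocalized charge only at a cost in energy. The forecaster thought the product ring would be weak with its two nitrogen-oxygen single bonds. It reasoned that the reaction would then release too little energy to pull the barrier down much. The forecaster concluded that even a well matched pair would still have to pay that cost. The transition state was expected to be central, with one bond largely made and the other only beginning.

The calculation can now be taken in turn, and for its energies the level is ωB97M-V/def2-TZVP//B3LYP-D3(BJ)/def2-SVP in the gas phase and the energies are given in electronic energy, unless something else is named; a barrier is counted from the separated molecules. The separate molecules come first, and their frontier orbitals include the HOMO of partner B at -6.6 eV at B3LYP-D3(BJ)/def2-SVP and the LUMO of partner A at -2.8 eV at B3LYP-D3(BJ)/def2-SVP. Setting the two possible pairings side by side, the gap from the HOMO of partner A to the LUMO of partner B at B3LYP-D3(BJ)/def2-SVP, 9.6 eV, is larger than the gap from the HOMO of partner B to the LUMO of partner A at B3LYP-D3(BJ)/def2-SVP, 3.8 eV. The two ends of the step are separated by a reaction energy of -38.9 kcal/mol in electronic energy between the separate, relaxed molecules of the two sides at ωB97M-V/def2-TZVP//B3LYP-D3(BJ)/def2-SVP in the gas phase. Between those ends the path passes over a barrier in electronic energy above the separated molecules at ωB97M-V/def2-TZVP//B3LYP-D3(BJ)/def2-SVP in the gas phase that comes to 23.8 kcal/mol. The blind forecast of 24.0 kcal/mol for the barrier in electronic energy above the separated molecules at ωB97M-V/def2-TZVP//B3LYP-D3(BJ)/def2-SVP in the gas phase came out 0.2 kcal/mol too high, which counts as a hit. Along the path the bonds change in one stage.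

The geometry of the saddle point is the next matter. The optimised structure has a ring of five reacting atoms, and on one side of that ring stands O7-C5 measuring 1.97 Å at the transition state. The forecast of 1.95 Å for O7-C5 came out 0.02 Å too short, which counts as a hit. Across the ring stands O8-C3 measuring 2.07 Å. The forecast of 2.40 Å for O8-C3 came out 0.33 Å too long. For scale, the closed ring offers O7-C5 measuring 1.40 Å at the product end of the path and O8-C3 measuring 1.40 Å.

How far have the bonds come at the saddle point? For this question, by bond order is meant the Wiberg bond order in the IAO basis, by charge the IAO charge, at B3LYP-D3(BJ)/def2-SVP. The new pair shows O7-C5 with a bond order of 0.42 at the transition state and O8-C3 with a bond order of 0.32. Within the nitro unit stand O7-N2 with a bond order of 1.28 and N2-O8 with a bond order of 1.27, and the alkyne keeps C5-C3 with a bond order of 2.27. Expressed as progress along the step, O7-C5 has made 43% of its change in bond order, and O8-C3 has made 34% of its change in bond order. The two forming bonds have made 38% of their change in bond order on average. The blind forecast that the transition state would be central does not hold: the transition state is early.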